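I start with the ring of five atoms in which the bonds change, and I read it from the drawing: `O=C1CC[N+:7](=[CH2:3])[N-:9]1.N#CC[N:4]=[CH2:6]>>N#CC[N:4]1[N:9]2C(=O)CC[N:7]2[CH2:3][CH2:6]1`. C3, N7 and N9 belong to the first molecule. N7 carries the positive charge and N9 the negative one. N4 and C6 belong to the second molecule, joined by a double bond. The ring runs C3, N7, N9, N4, C6 and back to C3. C3-C6 is a new bond. N9-N4 is a new bond. So two bonds form and the ring closes. C3-N7 drops to a single bond, and so does C6-N4. The cyanomethyl group stays on N4. The step drawn here, read from left to right, is a 1,3-dipolar cycloaddition of an azomethine imine to an imine. This way round is computed here as a rival to the other one; whether partners of these two kinds take it in an experiment is not said here. The saddle point I am looking at is the exo one.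

How high is the barrier of this step? From which starting point do I count it? And how far does the number move when I change the level or the medium?

I fix the convention now: unless something else is named, an energy here is an electronic energy at ωB97M-V/def2-TZVP on geometries from B3LYP-D3(BJ)/def2-SVP in the gas phase, and a barrier is counted from the separated molecules. For this saddle point I write down a 10.9 kcal/mol barrier in electronic energy above the separated molecules at ωB97M-V/def2-TZVP//B3LYP-D3(BJ)/def2-SVP in the gas phase. A second starting point is the complex of the two partners. The same saddle point carries a 19.6 kcal/mol barrier in electronic energy above the complex of the two partners at ωB97M-V/def2-TZVP//B3LYP-D3(BJ)/def2-SVP in the gas phase. I keep both numbers.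

The geometry's own level is the next place to look. There I note a 5.1 kcal/mol barrier in electronic energy above the separated molecules at B3LYP-D3(BJ)/def2-SVP in the gas phase. How far apart do the two starting points lie? Counted from the complex of the two partners the barrier in electronic energy at B3LYP-D3(BJ)/def2-SVP in the gas phase is 11.1 kcal/mol higher than counted from the separated molecules. One caution: in a basis of this size each partner borrows the other's basis functions once the two are close, which lowers the complex and the transition state by a few kcal/mol against the separated molecules (basis-set superposition).

I keep that in mind and move on. Now I hold the geometries still and change only the method behind the energy. On the geometries optimised at B3LYP-D3(BJ)/def2-SVP, the saddle point's and those of the minima on both sides, the barrier in electronic energy above the separated molecules in the gas phase comes to 5.1 kcal/mol at B3LYP-D3(BJ)/def2-SVP, 9.1 kcal/mol at M06-2X/6-311+G(d,p), 3.0 kcal/mol at PBE0-D3(BJ)/def2-SVP, 12.0 kcal/mol at ωB97X-D/def2-TZVP and 10.9 kcal/mol at ωB97M-V/def2-TZVP. I take the differences one at a time. For the first method, going from B3LYP-D3(BJ)/def2-SVP to M06-2X/6-311+G(d,p)//B3LYP-D3(BJ)/def2-SVP, in electronic energy in the gas phase, raises the barrier, counted from the separated molecules, by 4.0 kcal/mol. For the second, going from B3LYP-D3(BJ)/def2-SVP to PBE0-D3(BJ)/def2-SVP//B3LYP-D3(BJ)/def2-SVP, in electronic energy in the gas phase, lowers the barrier, counted from the separated molecules, by 2.1 kcal/mol. For the third, going from B3LYP-D3(BJ)/def2-SVP to ωB97X-D/def2-TZVP//B3LYP-D3(BJ)/def2-SVP, in electronic energy in the gas phase, raises the barrier, counted from the separated molecules, by 6.9 kcal/mol.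

Last I ask what a surrounding medium does to the count. I take the first solvent with its two models: going from the gas phase to a conductor-like polarizable continuum model of acetonitrile at B3LYP-D3(BJ)/def2-SVP, in electronic energy, raises the barrier, counted from the separated molecules, by 5.8 kcal/mol, while going from the gas phase to the SMD (solvation model based on density) continuum model of acetonitrile at B3LYP-D3(BJ)/def2-SVP, in electronic energy, raises the barrier, counted from the separated molecules, by 4.1 kcal/mol. The second solvent gets the same treatment: going from the gas phase to a conductor-like polarizable continuum model of toluene at B3LYP-D3(BJ)/def2-SVP, in electronic energy, raises the barrier, counted from the separated molecules, by 3.1 kcal/mol, while going from the gas phase to the SMD (solvation model based on density) continuum model of toluene at B3LYP-D3(BJ)/def2-SVP, in electronic energy, raises the barrier, counted from the separated molecules, by 1.6 kcal/mol.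

Where does the step lead? The path ends with a -6.7 kcal/mol reaction energy in electronic energy between the minima at the two ends of the path at B3LYP-D3(BJ)/def2-SVP in the gas phase. The calculation also gives a -10.2 kcal/mol reaction energy in electronic energy between the minima at the two ends of the path at ωB97M-V/def2-TZVP//B3LYP-D3(BJ)/def2-SVP in the gas phase.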